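Start with what the drawings show. Partner A is `[O-:8][N+:5]#[C:2]Br`, which bears C2, N5 and O8, and partner B is `O=C1C=CC(=O)[C:7](Cl)=[CH:1]1`, which bears C1 and C7. In `[O-:8][N+:5]#[C:2]Br` a bromine sits on C2, which is triply bonded to N5, and N5 carries the formally negative O8. In `O=C1C=CC(=O)[C:7](Cl)=[CH:1]1` the atoms C1 and C7 share a ring double bond. C7 bears a chlorine, C1 bears a hydrogen, and each of the two carbons sits next to a ring carbonyl group. On the way to `O=C1C=CC(=O)[C@:7]2(Cl)[C:2](Br)=[N:5][O:8][C@H:1]12` the C2-C7 bond forms and the O8-C1 bond forms, so a new ring of five atoms is fused onto the six-membered ring.

From the structures alone, the forecaster reasoned that the filled orbital of the bromine-bearing molecule should donate into the empty orbital of the quinone, whose double bond it thought to be short of electrons. The forecaster mistook the carbon end of the three-atom unit for the more nucleophilic end, which in a nitrile oxide is the oxygen, and argued that the bond to oxygen would be slower to develop. It reasoned that the chlorine should make C7 more electrophilic, so the carbon-carbon contact was expected to be the shorter and more advanced of the two. On the energy side, the forecaster thought that such additions should go readily, but that the bromine would damp reactivity somewhat and that lost conjugation in the quinone would add some cost.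

How close have the two pairs of atoms come at the saddle point? The optimised structure has lengths of 2.19 Å for C2-C7 and 2.22 Å for O8-C1 at the transition state. For the carbon-carbon contact, the forecast of 2.15 Å for C2-C7 came out 0.04 Å too short, which counts as a hit. The forecast of 2.45 Å for O8-C1 came out 0.23 Å too long.

How far each bond has developed needs a definition: charges are IAO charges and bond orders are Wiberg bond orders in the IAO basis, at B3LYP-D3(BJ)/def2-SVP. With that in hand, the bond order of C2-C7 at the transition state, 0.30, and that of O8-C1, 0.25, are about the same. On the question of which bond has come further, the blind forecast that C2-C7 would be further along than O8-C1 at the transition state stays open: the calculation does not settle it. Measured along the whole path, the transition state is early, and the path has a single stage.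

Which molecule hands over electrons? The computed charges say that partner A has given up 0.06 e of charge at the transition state.

Now the height of the climb, with the convention stated once: barriers are counted from the separated molecules; unless something else is named they are given in electronic energy, in the gas phase, at ωB97M-V/def2-TZVP//B3LYP-D3(BJ)/def2-SVP. The calculation finds a barrier of 10.0 kcal/mol in electronic energy above the separated molecules at ωB97M-V/def2-TZVP//B3LYP-D3(BJ)/def2-SVP in the gas phase. Set against that value, the blind forecast of 14.0 kcal/mol for the barrier in electronic energy above the separated molecules at ωB97M-V/def2-TZVP//B3LYP-D3(BJ)/def2-SVP in the gas phase came out 4.0 kcal/mol too high. The step ends with a reaction energy in electronic energy between the separate, relaxed molecules of the two sides at ωB97M-V/def2-TZVP//B3LYP-D3(BJ)/def2-SVP in the gas phase that comes to -43.5 kcal/mol.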